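The forecaster could see the drawn structures and the bonds that change, but it could see no number from the calculation. The step as drawn is `COC(=O)[C:5]1=[CH:4]C[CH:2]=[CH:9]1.c1coc(C[CH:1]=[O:8])n1>>COC(=O)[C:5]1=[CH:9][C@H:2]2C[C@@H:4]1[C@@H:1](Cc1ncco1)[O:8]2`. The step drawn here, read from left to right, is a hetero-Diels-Alder reaction of a diene with a heterodienophile. Partner A is `COC(=O)[C:5]1=[CH:4]C[CH:2]=[CH:9]1`, which bears C2, C4, C5 and C9, and partner B is `[O:8]=[CH:1]Cc1ncco1`, which bears C1 and O8.

What do the structures themselves say? Partner A is a five-membered ring that carries the ester group on C5. Its double bonds are C4-C5 and C9-C2, and a methylene group links C4 to C2. Partner B is an aldehyde, with C1 double-bonded to O8, and a methylene group joins C1 to a five-membered ring holding oxygen and nitrogen. Two new bonds form, C4-C1 and C2-O8. C1-O8 drops to a single bond, as do C4-C5 and C9-C2, while C5-C9 rises to a double bond. The product is a bridged ring system that keeps the ester group on that new double bond.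

How high should the barrier be? The forecaster reasoned that the ester group would pull electron density out of partner A. It judged that partner B would be a plain aldehyde with no strong activation. It expected no strong donor-acceptor match between the partners. It also expected the cost of bringing two molecules together to add to the free-energy barrier. The forecaster inferred its figure for the barrier from these points.

What should the transition state look like? The forecaster reasoned that C1 would be the more electrophilic atom. It expected the coupling of C1 to C4 to be the stronger and more advanced interaction. The forecaster expected C2-O8 to stay the longer of the two distances, since bonds to oxygen would be shorter in the product. From this uneven pair of bonds the forecaster inferred that the transition state would be central.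

How high is the climb in the calculation? Unless something else is named, barriers are counted from the separated molecules and given in free energy (low modes after Grimme, 1 M), in the gas phase, at ωB97M-V/def2-TZVP//B3LYP-D3(BJ)/def2-SVP. Counted in electronic energy, the step has a 13.3 kcal/mol barrier above the separated molecules, in electronic energy at B3LYP-D3(BJ)/def2-SVP in the gas phase. In free energy, it has a 33.7 kcal/mol barrier above the separated molecules, in free energy (low modes after Grimme, 1 M) at ωB97M-V/def2-TZVP//B3LYP-D3(BJ)/def2-SVP in the gas phase. The blind forecast of 32.0 kcal/mol for the barrier in free energy (low modes after Grimme, 1 M) above the separated molecules at ωB97M-V/def2-TZVP//B3LYP-D3(BJ)/def2-SVP in the gas phase lies 1.7 kcal/mol under the calculated value and counts as a hit.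

Where does the step end? The calculation closes the path with a reaction energy of 3.5 kcal/mol between the separate, relaxed molecules of the two sides, in free energy (low modes after Grimme, 1 M) at ωB97M-V/def2-TZVP//B3LYP-D3(BJ)/def2-SVP in the gas phase.

What do the two partners pay to reach the saddle point, and what do they get back? The electronic distortion energy of partner A at B3LYP-D3(BJ)/def2-SVP in the gas phase, 24.2 kcal/mol, is larger than that of partner B, 17.7 kcal/mol. Against this stands an electronic interaction energy of -28.7 kcal/mol between the two distorted partners at the transition state at B3LYP-D3(BJ)/def2-SVP in the gas phase. On the orbital side, the gap from the HOMO of partner A to the LUMO of partner B at B3LYP-D3(BJ)/def2-SVP, 5.2 eV, is smaller than the gap from the HOMO of partner B to the LUMO of partner A at B3LYP-D3(BJ)/def2-SVP, 5.6 eV.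

How close have the reacting atoms come? At the saddle point the reacting atoms form a ring of six atoms, on the endo path. The optimised structure has a C4-C1 distance of 1.97 Å at the transition state. The forecast of 2.05 Å for C4-C1 is 0.08 Å longer than the calculated value and counts as a hit. The oxygen end of the ring has a C2-O8 distance of 2.05 Å. The forecast of 2.45 Å for C2-O8 is 0.40 Å longer than the calculated value. The path finishes with a C4-C1 distance of 1.57 Å at the product end of the path and a C2-O8 distance of 1.46 Å.

Does charge pass between the partners on the way up? The bond orders are of Wiberg's kind, in the IAO basis and the charges are IAO charges, at B3LYP-D3(BJ)/def2-SVP. Here partner A has given up 0.23 e of charge at the transition state, and partner B has taken up 0.23 e of charge at the transition state.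

What kind of transition state is this, then? Along the path the bonds change in one stage. The ring bonds of partner A stand with a C5-C9 bond order of 1.42 at the transition state, a C4-C5 bond order of 1.29 and a C9-C2 bond order of 1.41. The old carbonyl bond shows a C1-O8 bond order of 1.39. For the new bonds, the bond order of C4-C1 at the transition state, 0.51, is larger than that of C2-O8, 0.34. Measured against the product, C4-C1 has covered 53% of the way to its product bond order at the transition state, and C2-O8 has covered 37% of the way to its product bond order. On average the two forming bonds stand at 45% of their change in bond order. The blind forecast that the transition state would be central holds: this is a central transition state.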